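`C/[N:6]=[CH:4]/[C:2](C1CCC1)=[C:8](/C)[CH3:9]>>C[NH:6]/[CH:4]=[C:2](/C1CCC1)[C:8](C)=[CH2:9]`

`CC(=O)O[C:2](/[CH:4]=[N:6]/C)=[C:8](\C)[CH3:9]>>CC(=O)O/[C:2](=[CH:4]/[NH:6]C)[C:8](C)=[CH2:9]`

Each of the two reactions drawn here, read from left to right, is a [1,5] sigmatropic shift of hydrogen from a methyl group, cis to the imine carbon and facing the lone pair of nitrogen, to the nitrogen of a 1-azadiene, giving a dienamine.

Single change between the two structures: the group on C2. The cyclobutyl member has a cyclobutyl ring there, joined through one ring carbon; the acetoxy member has an acetoxy group, joined through its ester oxygen. The rest of the skeleton is the same in both. N6 carries a methyl group and is double-bonded to C4; C4 has one hydrogen and a single bond to C2; C2 is double-bonded to C8; C8 carries two methyl groups, and one of them is C9, with H9 among its three hydrogens. In the one step drawn, H9-N6 forms and H9-C9 breaks. Along the chain, C9-C8 rises to a double bond, C8-C2 drops to a single bond, C2-C4 rises to a double bond and C4-N6 drops to a single bond. Where is the varied group, then? On C2, the middle atom of the chain C9, C8, C2, C4, N6, two bonds from N6 and two from C9. C2 neither gains nor loses a neighbour, and its bond to the group stays intact. Each product has N6 as an amine nitrogen bearing the former H9 and its methyl group, with C9 as a methylene end on C8, which keeps its other methyl group.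

Which barrier is the lower is said only for gaps over 1.0 kcal/mol; all barriers here are electronic energies in the gas phase; either member's barrier starts from the reactant at its lowest located minimum; both levels are asked on one set of geometries, optimised at B3LYP-D3(BJ)/def2-SVP. The barriers at B3LYP-D3(BJ)/def2-SVP are 23.8 kcal/mol for the cyclobutyl member and 27.1 kcal/mol for the acetoxy member; the gap is 3.3 kcal/mol, and the lower barrier is the cyclobutyl member's. The cyclobutyl member's barrier stands at 27.7 kcal/mol and the acetoxy member's at 30.8 kcal/mol at ωB97M-V/def2-TZVP; between the two lies a gap of 3.1 kcal/mol, the cyclobutyl member being the lower. The cyclobutyl member's barrier moves by +3.9 kcal/mol from B3LYP-D3(BJ)/def2-SVP to ωB97M-V/def2-TZVP, the acetoxy member's by +3.7 kcal/mol; the acetoxy member's barrier less the cyclobutyl member's makes a gap of +3.3 kcal/mol before the change and of +3.1 kcal/mol after, a move of 0.2 kcal/mol. Taking the counted pairs of the class together, 59 pairs of 47 reactions, the same change of level moves a barrier by 3.9 kcal/mol in the median and a pair's gap by 0.3 kcal/mol, sizes without sign; eight of ten gaps move by 0.8 kcal/mol or less; the order that is called at B3LYP-D3(BJ)/def2-SVP, in 44 pairs, stands at ωB97M-V/def2-TZVP in 39, is turned round in none and is too close to call in 5; this pair is among those counted. Should a further pair of this class come up, the gap at ωB97M-V/def2-TZVP is usually found within 0.8 kcal/mol of the gap at B3LYP-D3(BJ)/def2-SVP; against a gap's 0.3 kcal/mol, a barrier's own median move is 3.9 kcal/mol: twice as much or more; these numbers are on the change of level alone, not on how true either level is. This pair's own move of the gap, 0.2 kcal/mol, lies within the 0.8 kcal/mol of eight in ten; the pair's order holds: the cyclobutyl member has the lower barrier at B3LYP-D3(BJ)/def2-SVP and at ωB97M-V/def2-TZVP.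

How often such an estimate holds was counted on some computed cases of the class; for further cases it may hold less often.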